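As drawn, the step is `C[C:2](=O)[O:4]/[C:9](C)=[N:1]/C1CC1>>C[C:2](=O)[N:1](C1CC1)[C:9](C)=[O:4]`. As drawn, from left to right, this step is a Mumm rearrangement. C2 is the carbonyl carbon of an acetyl group: it carries a methyl group and a doubly bonded oxygen, and in the reactant its third partner is O4. O4 joins it to C9, which carries a second methyl group and a double bond to N1. N1 bears a cyclopropyl group and has no bond to C2 in the reactant; O4 and C9 are the two atoms between them. Reading across to the product, N1-C2 forms and O4-C2 breaks, and the acetyl group passes from O4 to N1. C9-O4 rises to a double bond. C9-N1 drops to a single bond. In the product, N1 has three carbon partners: C2, C9 and the ring carbon of the cyclopropyl group. It stands between two carbonyl carbons, each bearing a methyl group. Both molecules are uncharged as drawn. The zero of every barrier is the reactant at its lowest located minimum; all barriers rest on electronic energies from B3LYP-D3(BJ)/def2-SVP; the geometries are those optimised in the gas phase, and a solvent model enters by single-point energies on them. From a conductor-like polarizable continuum model of acetonitrile to the SMD (solvation model based on density) continuum model of acetonitrile this step's barrier goes from 19.0 kcal/mol to 18.6 kcal/mol, a shift of -0.4 kcal/mol with the change of model. With 155 steps of this class counted, the barrier shifts by a median of -0.5 kcal/mol, in eight of ten steps by -0.8 kcal/mol to -0.3 kcal/mol; this step, itself counted, lies within that span. Should a further step of the class come up, the barrier in the SMD model of acetonitrile is estimated as the one in the conductor-like model of acetonitrile less 0.5 kcal/mol; the margin on that is 0.3 kcal/mol, the span's greatest distance from the median; the margin is as wide as the shift scatters in the class and says nothing of a model's accuracy; more than half of the median shift is margin here (0.3 kcal/mol of 0.5 kcal/mol): the direction carries to a further step, the size much less so. Worked through for this step, 19.0 kcal/mol less 0.5 kcal/mol equals 18.5 kcal/mol, beside 18.6 kcal/mol computed in the SMD model of acetonitrile; the two lie 0.1 kcal/mol apart, inside the margin; without the 0.5 kcal/mol of the rule the gap is 0.4 kcal/mol.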